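`COC(=O)[N-:2][N+:4](C)=[CH2:9].C/[CH:7]=[CH:6]/[N+](=O)[O-]`

C9-C7 and N2-C6 are the two bonds to make in `COC(=O)[N-:2][N+:4](C)=[CH2:9].C/[CH:7]=[CH:6]/[N+](=O)[O-]>>COC(=O)[N:2]1[N:4](C)[CH2:9][C@@H:7](C)[C@@H:6]1[N+](=O)[O-]`. As drawn, from left to right, this step is a 1,3-dipolar cycloaddition of an azomethine imine to an alkene. On the losing side, C9-N4 drops to a single bond and C7-C6 drops to a single bond, and each of these atom pairs stays joined.

Left side, the azomethine imine `[CH2:9]=[N+:4](C)[N-:2]C(=O)OC`: a chain of N2, N4 and C9. N2 carries the negative formal charge and the methoxycarbonyl group. N4 carries the positive formal charge and a methyl group, and its double bond goes to C9, a methylene end. Then the alkene `C/[CH:7]=[CH:6]/[N+](=O)[O-]`, drawn trans: C7 bears a methyl group and C6 bears the nitro group.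

Right side, one molecule, `COC(=O)[N:2]1[C@@H:6]([N+](=O)[O-])[C@H:7](C)[CH2:9][N:4]1C`. It is built on a saturated five-membered ring with two neighbouring nitrogens. The new bond C9-C7 joins the methylene end to the methyl-bearing carbon. The new bond N2-C6 joins the nitrogen with the methoxycarbonyl group to the nitro-bearing carbon. The formal charges on N2 and N4 are gone on the product side. C6 and C7 are drawn as stereocentres in the product, each with one hydrogen.

In this class two molecules become one; the geometries, the harmonic frequencies and the energies all come from one level, B3LYP-D3(BJ)/def2-SVP in the gas phase; both reaction energies are differences between the separate, relaxed molecules of the two sides, product side less reactant side. For this step the calculation gives a reaction energy of -52.5 kcal/mol in electronic energy and of -47.9 kcal/mol with zero-point energy: its correction is +4.6 kcal/mol. Joining two molecules into one turns part of their free motion into vibrations; each vibration holds zero-point energy even at absolute zero, and the product side carries more of that energy. Over 22,029 computed steps of every class in which two molecules become one (up to 28 non-hydrogen atoms), the corrections centre on a median of +4.5 kcal/mol, with four in five between +3.4 kcal/mol and +5.6 kcal/mol; for a step whose class is not counted, that gives: electronic reaction energy plus 4.5 kcal/mol, margin 1.1 kcal/mol. That count is mostly of cycloadditions, though, and a whole class of any kind can lie outside its margin. For the 238 steps counted in this class alone the correction has a median of +4.7 kcal/mol and spans +4.3 kcal/mol to +5.1 kcal/mol in four cases of five; the step told here stands inside that range. To estimate the reaction energy with zero-point energy of a further step of this class, add 4.7 kcal/mol to its electronic reaction energy and allow 0.4 kcal/mol, as far as that range reaches from the median; it is the correction's spread that the margin measures: how accurate the reaction energy is at this level is another matter. Here the rule by the count of molecules yields -48.0 kcal/mol and the calculation -47.9 kcal/mol: a gap of 0.1 kcal/mol, inside that rule's margin of 1.1 kcal/mol. The class's rule on this step: -52.5 kcal/mol plus 4.7 kcal/mol gives -47.8 kcal/mol, 0.1 kcal/mol from the computed -47.9 kcal/mol, inside the class's margin of 0.4 kcal/mol; on this step neither rule is the closer.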